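`CC(C)(C)O[C@H:6]1[CH:3]=[CH:5][CH2:1]1>>CC(C)(C)O/[CH:6]=[CH:3]/[CH:5]=[CH2:1]`

`NC(=O)[C@@H:6]1[CH:3]=[CH:5][CH2:1]1>>NC(=O)/[CH:6]=[CH:3]/[CH:5]=[CH2:1]`

As drawn, from left to right, either reaction is an electrocyclic ring opening of a cyclobutene. The two structures differ in one group, the substituent on C6: the tert-butoxy member carries a tert-butoxy group, joined to C6 through its oxygen, and the carbamoyl member carries a carbamoyl group, joined to C6 through its carbonyl carbon. Each reactant has a four-membered carbon ring with one double bond. Around that ring, C6 is bonded to C3 and C1, C3 is double-bonded to C5, and C5 is bonded to the methylene carbon C1. In both reactions C6-C1 breaks. C6-C3 rises to a double bond, C5-C1 rises to a double bond, and C3-C5 drops to a single bond. The changed group thus sits directly on a reacting atom, at one end of the bond that breaks. Each product is an open-chain diene, with the carbons running C6, C3, C5, C1, the substituent on C6 and a methylene end at C1.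

Both members' barriers are counted from the reactant at its lowest located minimum; the geometries come from B3LYP-D3(BJ)/def2-SVP for both kinds of energy, the harmonic frequencies from the same level; the level and the medium stay the same throughout: B3LYP-D3(BJ)/def2-SVP, in the gas phase; gaps of 1.0 kcal/mol or less are left uncalled; a free energy here means 298.15 K and an ideal gas at 1 atm for every molecule. In electronic energy the barrier is 23.4 kcal/mol for the tert-butoxy member and 31.7 kcal/mol for the carbamoyl member: the tert-butoxy member has the lower barrier, by 8.3 kcal/mol. The tert-butoxy member's barrier stands at 21.6 kcal/mol and the carbamoyl member's at 29.6 kcal/mol in free energy, a gap of 8.0 kcal/mol with the tert-butoxy member as the lower. The tert-butoxy member's barrier moves by -1.8 kcal/mol from electronic energy to free energy, the carbamoyl member's by -2.1 kcal/mol; the gap between the two, counted as the carbamoyl member's barrier less the tert-butoxy member's, changes from +8.3 kcal/mol to +8.0 kcal/mol, by 0.3 kcal/mol. Among 177 counted pairs that 120 reactions of the class form, a gap moves by 0.4 kcal/mol in the median where a barrier moves by 1.7 kcal/mol (sizes alone), and by 0.7 kcal/mol or less in eight pairs of ten; counted over the 110 pairs whose gap is called in electronic energy: the same order in free energy in 100, the other order in none, too close to call in 10; the count takes in this pair too. If a further pair of this class is in question, the gap in free energy is usually found within 0.7 kcal/mol of the gap in electronic energy; against a gap's 0.4 kcal/mol, a barrier's own median move is 1.7 kcal/mol: twice as much or more; these numbers leave aside how near the harmonic treatment comes to the truth. The gap of this pair moves by 0.3 kcal/mol, which lies within the 0.7 kcal/mol that covers eight cases of ten; the tert-butoxy member has the lower barrier in electronic energy and in free energy alike: the order holds.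

How often such an estimate holds was counted on some computed cases of the class; for further cases it may hold less often.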